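`C=[C:6]([CH:4]=[O:8])[NH:7]N`

Which bonds have to be made and broken among N7, C4, C6 and O8 in `C=[C:6]([CH:4]=[O:8])[NH:7]N>>C=[C:6]1[O:8][C@@H:4]1[NH:7]N`, and what does this step cost? The bonds that change in this step: a carbon-nitrogen bond forms, a carbon-oxygen bond forms, a carbon-nitrogen bond breaks and a carbon-oxygen double bond becomes a single bond; the members of its class, steps that start from one molecule, drawn from two public data sets and recomputed here, share this pattern. The sorting looks at the changing bonds and at which of them share an atom, at nothing beyond in the molecule; the members hold up to 9 non-hydrogen atoms.

The reactant is an open chain. C6 is an alkene carbon: a double bond joins it to a methylene end, and single bonds join it to C4 and to N7. C4 and O8 make up a formyl group on C6, with one hydrogen on C4 and a double bond between C4 and O8. N7 bears one hydrogen and an amino group. N7 and C4 are both neighbours of C6, and O8 is bound to C4 alone. In the step, N7-C6 breaks and N7-C4 forms, and the nitrogen chain changes carbon from C6 to C4. C6-O8 forms, and C4-O8 drops to a single bond. The product holds a new three-membered ring of C4, C6 and O8. In it O8 is an ether oxygen bound to both carbons, C6 bears O8 in the place of N7 next to its methylene end, and C4 bears one hydrogen and N7 with its amino group. C4 is a stereocentre in the product, drawn with one configuration.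

Gas phase, electronic energies, barriers from the minimum at the reactant end of the path; the geometries come from B3LYP-D3(BJ)/def2-SVP. 94.5 kcal/mol at M06-2X/def2-TZVP, 91.8 kcal/mol at ωB97M-V/def2-TZVP: this step's barrier moves by -2.7 kcal/mol between the two. Its class, 109 steps computed alike, has a median of -0.6 kcal/mol for that change, with eight of ten from -2.4 kcal/mol to +0.5 kcal/mol: this step lies under the lower end of that span. The class moves by -0.6 kcal/mol in the median, by less than its allowance; on a single step the median may help or not; what carries over to a next step computed alike is the barrier at M06-2X/def2-TZVP plus the class's median, with an allowance of 1.8 kcal/mol, as an estimate of the barrier at ωB97M-V/def2-TZVP: it held in eight of ten or more of these steps. Left as it stands, this step's 94.5 kcal/mol at M06-2X/def2-TZVP lies 2.7 kcal/mol from its barrier at ωB97M-V/def2-TZVP; with the median added the sum reads 93.9 kcal/mol and misses by 2.1 kcal/mol: outside the allowance. This step is itself among the 109 steps counted.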